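`[CH2:8]=[N+:4]=[N-:5].CC/[CH:3]=[CH:2]/C=O`

Five atoms carry every change in this step: C8, N4 and N5 of `[CH2:8]=[N+:4]=[N-:5]`, and C3 and C2 of `CC/[CH:3]=[CH:2]/C=O`. At the saddle point these reacting atoms form a ring of five, and the aldehyde's carbonyl group there is s-cis to the reacting C3-C2 double bond.

What do the drawn structures demand? The methylene end C8 meets the alkene carbon C3 that bears the ethyl group, and C8-C3 forms. The terminal nitrogen N5 meets C2, the carbon next to the aldehyde group, and N5-C2 forms. C8-N4 drops to a single bond, and C3-C2 drops to a single bond as well. The outcome is `CC[C@@H:3]1[CH2:8][N:4]=[N:5][C@H:2]1C=O`, in which the aldehyde and ethyl groups stand on neighbouring ring carbons.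

Where do the structures come from? The saddle point and the minima on both sides of it were optimised once, and every other level only evaluates the energy on those structures. As for the convention, the level is B3LYP-D3(BJ)/def2-SVP in the gas phase and the energies are given in electronic energy, unless something else is named; a barrier is counted from the separated molecules.

How high is the saddle point at the level that found it? The answer of the optimisation's own level is a barrier in electronic energy above the separated molecules at B3LYP-D3(BJ)/def2-SVP in the gas phase that comes to 7.7 kcal/mol.

What does the same set of structures give elsewhere? Going through the levels by name, one comes to a barrier in electronic energy above the separated molecules at B3LYP/6-31G(d)//B3LYP-D3(BJ)/def2-SVP in the gas phase that comes to 12.6 kcal/mol. With the next level in line the calculation has a barrier in electronic energy above the separated molecules at B3LYP-D3(BJ)/6-31G(d)//B3LYP-D3(BJ)/def2-SVP in the gas phase that comes to 6.0 kcal/mol. Then comes a barrier in electronic energy above the separated molecules at M06-2X/6-31G(d)//B3LYP-D3(BJ)/def2-SVP in the gas phase that comes to 8.5 kcal/mol. The next entry is a barrier in electronic energy above the separated molecules at M06-2X/def2-TZVP//B3LYP-D3(BJ)/def2-SVP in the gas phase that comes to 12.2 kcal/mol. The series of barriers ends with a barrier in electronic energy above the separated molecules at PBE0-D3(BJ)/def2-TZVP//B3LYP-D3(BJ)/def2-SVP in the gas phase that comes to 8.6 kcal/mol.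

What lies on the product side? The geometry's own level yields a reaction energy of -28.1 kcal/mol in electronic energy between the separate, relaxed molecules of the two sides at B3LYP-D3(BJ)/def2-SVP in the gas phase. In the same order of levels there follows a reaction energy of -25.9 kcal/mol in electronic energy between the separate, relaxed molecules of the two sides at B3LYP/6-31G(d)//B3LYP-D3(BJ)/def2-SVP in the gas phase. After it stands a reaction energy of -32.2 kcal/mol in electronic energy between the separate, relaxed molecules of the two sides at B3LYP-D3(BJ)/6-31G(d)//B3LYP-D3(BJ)/def2-SVP in the gas phase. The computed value is then a reaction energy of -38.1 kcal/mol in electronic energy between the separate, relaxed molecules of the two sides at M06-2X/6-31G(d)//B3LYP-D3(BJ)/def2-SVP in the gas phase. Next is a reaction energy of -30.2 kcal/mol in electronic energy between the separate, relaxed molecules of the two sides at M06-2X/def2-TZVP//B3LYP-D3(BJ)/def2-SVP in the gas phase. The final one is a reaction energy of -33.3 kcal/mol in electronic energy between the separate, relaxed molecules of the two sides at PBE0-D3(BJ)/def2-TZVP//B3LYP-D3(BJ)/def2-SVP in the gas phase.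

How does each barrier stand against that of the geometry's own level? In electronic energy in the gas phase, the change from B3LYP-D3(BJ)/def2-SVP to B3LYP/6-31G(d)//B3LYP-D3(BJ)/def2-SVP raises the barrier, counted from the separated molecules, by 4.9 kcal/mol. In electronic energy in the gas phase, the change from B3LYP-D3(BJ)/def2-SVP to B3LYP-D3(BJ)/6-31G(d)//B3LYP-D3(BJ)/def2-SVP lowers the barrier, counted from the separated molecules, by 1.7 kcal/mol. In electronic energy in the gas phase, the change from B3LYP-D3(BJ)/def2-SVP to M06-2X/6-31G(d)//B3LYP-D3(BJ)/def2-SVP moves the barrier, counted from the separated molecules, by 0.9 kcal/mol, which counts as about the same. In electronic energy in the gas phase, the change from B3LYP-D3(BJ)/def2-SVP to M06-2X/def2-TZVP//B3LYP-D3(BJ)/def2-SVP raises the barrier, counted from the separated molecules, by 4.5 kcal/mol. In electronic energy in the gas phase, the change from B3LYP-D3(BJ)/def2-SVP to PBE0-D3(BJ)/def2-TZVP//B3LYP-D3(BJ)/def2-SVP moves the barrier, counted from the separated molecules, by 0.9 kcal/mol, which counts as about the same.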